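How does `ClC#[N+][N-]c1ccccc1` add to `C=COC(C)=O`: which end of the one meets which end of the other, and how high is the barrier each way?

Let us start with the drawings, with the labels in place. In `Cl[C:9]#[N+:3][N-:1]c1ccccc1` three atoms in a row do the work: C9 carries the chlorine, N3 stands in the middle with a positive formal charge, and N1 carries the phenyl group and a negative formal charge. In `CC(=O)O[CH:4]=[CH2:2]` the two ends of the double bond differ as well: C4 carries the oxygen of the acetoxy group, while C2 is a bare methylene end. Each molecule has two unlike ends, so the two can meet in two ways, and both ways close a ring of five atoms.

Here is one way: `Cl[C:9]#[N+:3][N-:1]c1ccccc1.CC(=O)O[CH:4]=[CH2:2]>>CC(=O)O[C@@H:4]1[N:1](c2ccccc2)[N:3]=[C:9](Cl)[CH2:2]1`. C9-C2 forms and N1-C4 forms, which gives `CC(=O)O[C@H:4]1[CH2:2][C:9](Cl)=[N:3][N:1]1c1ccccc1`, and this is the substituted carbon at nitrogen path. In that ring C4, with its acetoxy group, is bonded to the phenyl-bearing N1. Here is the other way: `Cl[C:9]#[N+:3][N-:1]c1ccccc1.CC(=O)O[CH:4]=[CH2:2]>>CC(=O)O[C@@H:4]1[C:9](Cl)=[N:3][N:1](c2ccccc2)[CH2:2]1`. C9-C4 forms and N1-C2 forms, which gives `CC(=O)O[C@H:4]1[CH2:2][N:1](c2ccccc2)[N:3]=[C:9]1Cl`, and this is the substituted carbon at carbon path. In that ring C4 is bonded to the chlorine-bearing C9. On either path C2-C4 drops to a single bond, and N3-C9 drops from a triple to a double bond.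

What could one say from these structures alone? The forecaster reasoned that the acetoxy group would act as a donor and that the highest occupied orbital of the alkene would have its largest lobe on C2. It reasoned that the three-atom chain would be relatively electron-poor, with its lowest empty orbital concentrated on C9. The forecaster expected that the strongest bonding interaction would join C9 to C2, with N1 closing onto C4. The forecaster expected that the substituted carbon at nitrogen path would have the lower barrier. The other path would force C9 onto C4, and the forecaster judged that pairing to be mismatched. The forecaster argued that the ester would be only a moderate donor, so the gap between the paths should stay short of dramatic.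

Now for the energies: unless something else is named, barriers are counted from the separated molecules and given in electronic energy, in the gas phase, at ωB97M-V/def2-TZVP//B3LYP-D3(BJ)/def2-SVP. As for the two barriers, the blind forecast that the substituted carbon at nitrogen path would have the lower barrier holds: the barrier in electronic energy above the separated molecules at ωB97M-V/def2-TZVP//B3LYP-D3(BJ)/def2-SVP in the gas phase on the substituted carbon at nitrogen path, -0.1 kcal/mol, is lower than that on the substituted carbon at carbon path, 4.2 kcal/mol. The blind forecast of 3.0 kcal/mol for the gap by which the substituted carbon at nitrogen path would lie below the other, both barriers taken in electronic energy above the separated molecules at ωB97M-V/def2-TZVP//B3LYP-D3(BJ)/def2-SVP in the gas phase, came out 1.3 kcal/mol too small, which counts as a hit.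

Next, follow each path to its saddle point, where the reacting atoms form a ring of five atoms. Bond orders are Wiberg bond orders in the IAO basis, at B3LYP-D3(BJ)/def2-SVP. Take the route to `CC(=O)O[C@H:4]1[CH2:2][C:9](Cl)=[N:3][N:1]1c1ccccc1`: its saddle point has C9-C2 at 2.38 Å and N1-C4 at 2.61 Å at the transition state of the substituted carbon at nitrogen path. Read bond by bond, C9-C2 has made 20% of its change in bond order, and N1-C4 has made 12% of its change in bond order. The route to `CC(=O)O[C@H:4]1[CH2:2][N:1](c2ccccc2)[N:3]=[C:9]1Cl` has C9-C4 at 2.34 Å and N1-C2 at 2.43 Å at the transition state of the substituted carbon at carbon path. On this route, C9-C4 has made 24% of its change in bond order, and N1-C2 has made 20% of its change in bond order. Seen along each route as a whole, the transition state is early in both paths.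

Now set the two routes side by side: the substituted carbon at nitrogen path is favoured over the substituted carbon at carbon path, of the paths computed, and the barrier in electronic energy above the separated molecules at ωB97M-V/def2-TZVP//B3LYP-D3(BJ)/def2-SVP in the gas phase of the substituted carbon at carbon path lies 4.3 kcal/mol above that of the substituted carbon at nitrogen path. Repeating the comparison with the method used for the geometries, the barrier in electronic energy above the separated molecules at B3LYP-D3(BJ)/def2-SVP in the gas phase on the substituted carbon at nitrogen path, -5.1 kcal/mol, is lower than that on the substituted carbon at carbon path, 0.2 kcal/mol. And for the finished rings, the reaction energy in electronic energy between the separate, relaxed molecules of the two sides at ωB97M-V/def2-TZVP//B3LYP-D3(BJ)/def2-SVP in the gas phase on the substituted carbon at nitrogen path, -80.7 kcal/mol, is lower than that on the substituted carbon at carbon path, -74.1 kcal/mol.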